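In `C[C:4]#[N+:7][O-:6]` the carbon C4 carries a methyl group and is joined through N7, which bears a formal positive charge, to the formally negative oxygen O6. Its partner `O=C1C=CC(=O)[CH:9]=[C:1]1Br` is a six-membered ring with two carbonyl groups. The bromine sits on C1, its neighbour C9 carries a hydrogen, and each of these two carbons stands next to one of the carbonyl carbons. The other ring double bond has only hydrogens on it and takes no part.

Read against the product `C[C:4]1=[N:7][O:6][C@:1]2(Br)C(=O)C=CC(=O)[C@H:9]12`, two new bonds appear: C4-C9 forms and O6-C1 forms. C4-N7 drops to a double bond and C9-C1 drops to a single bond. C1 ends as a ring-fusion carbon holding bromine and oxygen. At the saddle point the reacting atoms C4, N7, O6, C1 and C9 make up a ring of five atoms.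

The geometries of the saddle point and of the minima on both sides were optimised at B3LYP-D3(BJ)/def2-SVP; every other level enters as a single point on those geometries. How high is the barrier at the geometry's own level, and how far does the number differ at the other levels? For the convention, the level is B3LYP-D3(BJ)/def2-SVP in the gas phase and the energies are given in electronic energy, unless something else is named; a barrier is counted from the separated molecules.

For the climb to the saddle point the calculation finds a barrier of 3.5 kcal/mol in electronic energy above the separated molecules at B3LYP-D3(BJ)/def2-SVP in the gas phase. The product side comes with a reaction energy of -36.2 kcal/mol in electronic energy between the separate, relaxed molecules of the two sides at B3LYP-D3(BJ)/def2-SVP in the gas phase.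

Keeping the functional's name and changing the basis set, the single points yield a barrier of 7.0 kcal/mol in electronic energy above the separated molecules at B3LYP-D3(BJ)/def2-TZVP//B3LYP-D3(BJ)/def2-SVP in the gas phase. As for the shift, set against B3LYP-D3(BJ)/def2-SVP, B3LYP-D3(BJ)/def2-TZVP//B3LYP-D3(BJ)/def2-SVP raises the barrier, counted from the separated molecules, by 3.5 kcal/mol, both in electronic energy in the gas phase. The computed balance of the two sides is a reaction energy of -32.1 kcal/mol in electronic energy between the separate, relaxed molecules of the two sides at B3LYP-D3(BJ)/def2-TZVP//B3LYP-D3(BJ)/def2-SVP in the gas phase.

The remaining level returns to the basis set of the geometries. It gives a barrier of 3.0 kcal/mol in electronic energy above the separated molecules at PBE0-D3(BJ)/def2-SVP//B3LYP-D3(BJ)/def2-SVP in the gas phase, and for the step as a whole a reaction energy of -42.1 kcal/mol in electronic energy between the separate, relaxed molecules of the two sides at PBE0-D3(BJ)/def2-SVP//B3LYP-D3(BJ)/def2-SVP in the gas phase. For this last barrier, set against B3LYP-D3(BJ)/def2-SVP, PBE0-D3(BJ)/def2-SVP//B3LYP-D3(BJ)/def2-SVP moves the barrier, counted from the separated molecules, by 0.6 kcal/mol, which counts as about the same, both in electronic energy in the gas phase. Outside that comparison, ωB97M-V/def2-TZVP, which benchmarks usually find more accurate, gives this step a reaction energy of -43.6 kcal/mol on the same geometries. ωB97M-V/def2-TZVP also gives this step a barrier of 8.4 kcal/mol, though it may overshoot there.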